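Start with what has to change in `CC(C)/[CH:8]=[S+:1]/[O-:5].C[C:9](C)=[CH:6]C=O>>CC(C)[C@@H:8]1[S:1][O:5][C@H:6](C=O)[C:9]1(C)C`. Two bonds have to form: C8-C9 and O5-C6. C8-S1 drops to a single bond, and C9-C6 drops to a single bond. The product carries a five-membered ring of C8, S1, O5, C6 and C9. The step drawn here, read from left to right, is a 1,3-dipolar cycloaddition of a sulfine (a thiocarbonyl oxide) to an alkene. At the transition state, which is endo and has the aldehyde carbonyl group s-trans to the reacting C9-C6 double bond, the reacting atoms form a ring of five atoms.

A sceptic wants to know what it costs to reach that saddle point, yet another question comes ahead of that one: when somebody says "the barrier", which number is meant? How far apart do the kinds of energy put it? How far apart do the levels of theory put it? And where does the step end?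

For a start, barriers are counted from the separated molecules; unless something else is named they are given in electronic energy, in the gas phase, at ωB97M-V/def2-TZVP//B3LYP-D3(BJ)/def2-SVP. Counted that way, the calculation arrives at a barrier in electronic energy above the separated molecules at ωB97M-V/def2-TZVP//B3LYP-D3(BJ)/def2-SVP in the gas phase that comes to 23.0 kcal/mol.

What has to be known next is the effect of the zero-point vibrations. With them included, the saddle point has a barrier in electronic energy with zero-point energy above the separated molecules at ωB97M-V/def2-TZVP//B3LYP-D3(BJ)/def2-SVP in the gas phase that comes to 24.5 kcal/mol. Going from electronic energy to electronic energy with zero-point energy at B3LYP-D3(BJ)/def2-SVP in the gas phase raises the barrier, counted from the separated molecules, by 1.5 kcal/mol.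

Enthalpy is the next kind to examine. The enthalpy of activation is the heat that has to go in, at constant pressure, to bring the separated molecules to the saddle point. For this step the calculation yields a barrier in enthalpy above the separated molecules at ωB97M-V/def2-TZVP//B3LYP-D3(BJ)/def2-SVP in the gas phase that comes to 23.7 kcal/mol. Going from electronic energy to enthalpy at B3LYP-D3(BJ)/def2-SVP in the gas phase moves the barrier, counted from the separated molecules, by 0.7 kcal/mol, which counts as about the same.

What does a free energy say of the same saddle point? The harmonic treatment yields a barrier in free energy (harmonic, 1 atm) above the separated molecules at ωB97M-V/def2-TZVP//B3LYP-D3(BJ)/def2-SVP in the gas phase that comes to 38.6 kcal/mol. Going from electronic energy to free energy (harmonic, 1 atm) at B3LYP-D3(BJ)/def2-SVP in the gas phase raises the barrier, counted from the separated molecules, by 15.7 kcal/mol.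

Does that figure depend on how the low modes are handled? The alternative treatment yields a barrier in free energy (low modes after Grimme, 1 atm) above the separated molecules at ωB97M-V/def2-TZVP//B3LYP-D3(BJ)/def2-SVP in the gas phase that comes to 39.1 kcal/mol. Going from electronic energy to free energy (low modes after Grimme, 1 atm) at B3LYP-D3(BJ)/def2-SVP in the gas phase raises the barrier, counted from the separated molecules, by 16.1 kcal/mol.

The standard state remains to be checked for both treatments. The harmonic count then has a barrier in free energy (harmonic, 1 M) above the separated molecules at ωB97M-V/def2-TZVP//B3LYP-D3(BJ)/def2-SVP in the gas phase that comes to 36.8 kcal/mol. Its partner is a barrier in free energy (low modes after Grimme, 1 M) above the separated molecules at ωB97M-V/def2-TZVP//B3LYP-D3(BJ)/def2-SVP in the gas phase that comes to 37.2 kcal/mol.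

All of this rests on one set of geometries. What happens when only the electronic method and basis set are exchanged on those same structures? With the saddle point and the minima on both sides kept as optimised at B3LYP-D3(BJ)/def2-SVP, the barrier in electronic energy above the separated molecules in the gas phase comes to 12.5 kcal/mol at B3LYP-D3(BJ)/def2-SVP, 12.9 kcal/mol at B3LYP-D3(BJ)/6-31G(d), 20.9 kcal/mol at B3LYP-D3(BJ)/def2-TZVP and 23.0 kcal/mol at ωB97M-V/def2-TZVP. How far does each exchange move the barrier? In one case, going from B3LYP-D3(BJ)/def2-SVP to B3LYP-D3(BJ)/6-31G(d)//B3LYP-D3(BJ)/def2-SVP, in electronic energy in the gas phase, moves the barrier, counted from the separated molecules, by 0.4 kcal/mol, which counts as about the same. In the other, going from B3LYP-D3(BJ)/def2-SVP to B3LYP-D3(BJ)/def2-TZVP//B3LYP-D3(BJ)/def2-SVP, in electronic energy in the gas phase, raises the barrier, counted from the separated molecules, by 8.4 kcal/mol.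

Last, the sceptic asks where the step leads. The path has a reaction energy of -24.8 kcal/mol in electronic energy between the minima at the two ends of the path at B3LYP-D3(BJ)/def2-SVP in the gas phase. The path shows a reaction energy of -21.1 kcal/mol in electronic energy between the minima at the two ends of the path at ωB97M-V/def2-TZVP//B3LYP-D3(BJ)/def2-SVP in the gas phase.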